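`[H]/N=[CH:9]\[C:7](=[O:6])/[C:1](O)=[C:5](\C)N`

A: On C5 sit a methyl group and an amino group, and C5 is double-bonded to C1, which carries a hydroxyl group. C1 is joined to C7, a carbonyl carbon bearing O6. C7 also holds C9, the carbon of an imine whose nitrogen carries one hydrogen. The step as drawn is `[H]/N=[CH:9]\[C:7](=[O:6])/[C:1](O)=[C:5](\C)N>>[H]/N=[CH:9]\[C:5](C)(N)[C:1](O)=[C:7]=[O:6]`.

B: Read it for me. Which bonds have to go, and which have to come?

A: C9 moves from C7 to C5, across C1. C5-C9 forms and C7-C9 breaks. C1-C7 rises to a double bond and C1-C5 drops to a single bond. That leaves C7 as the middle carbon of a ketene end, and C5 as a saturated carbon with four groups on it: methyl, amino, C9 and C1.

B: What stays as it was?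

A: The methyl, amino and hydroxyl groups are drawn the same on both sides, and so is the imine double bond at C9. C1 stays bonded to both C5 and C7.

B: Is there a ring anywhere?

A: Neither molecule as drawn has a ring; both are open chains. At the transition state four of the labelled atoms form a ring, and a bond that changes only in its computed order, C7-O6, lies outside it.

B: What would one expect from the structures alone, before any number?

A: The forecaster reasoned that the imine nitrogen could help the departing carbon hold negative charge. It thought the amino group would make C5 the wrong partner for that carbon. The forecaster argued that this poor electronic match should make the shift hard.

B: And the position of the saddle point?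

A: The forecaster judged that the product should be much less stable than the reactant. It reasoned that this should push the transition state late.

B: The sequence of events?

A: The forecaster pictured C7-C9 stretching first and C5-C9 closing only then. It expected a path in two stages, one of breaking and one of forming.

B: Then let us walk the path. On what terms do we count?

A: Barriers are counted from the minimum at the reactant end of the path; unless something else is named they are given in electronic energy, in the gas phase, at B3LYP-D3(BJ)/def2-SVP. As for the bonds, by bond order is meant the Wiberg bond order in the IAO basis, by charge the IAO charge.

B: Which atom do you watch on the way up?

A: C9 and its two bonds: at 49% of the stretch of the path in which the bonds change the electronic energy at B3LYP-D3(BJ)/def2-SVP in the gas phase is 70.7 kcal/mol above the minimum at the reactant end of the path, with C5-C9 at 2.11 Å (bond order 0.32), C7-C9 at 1.87 Å (0.51).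

B: Where does the saddle point lie, and how high is it?

A: The transition state comes at 53% of the stretch of the path in which the bonds change. The calculation gives a 71.0 kcal/mol barrier in electronic energy above the minimum at the reactant end of the path at B3LYP-D3(BJ)/def2-SVP in the gas phase. Beside it stands a 72.2 kcal/mol barrier in electronic energy above the minimum at the reactant end of the path at ωB97M-V/def2-TZVP//B3LYP-D3(BJ)/def2-SVP in the gas phase.

B: How do height and place compare with the forecast?

A: The height: the blind forecast of 46.0 kcal/mol for the barrier in electronic energy above the minimum at the reactant end of the path at B3LYP-D3(BJ)/def2-SVP in the gas phase was 25.0 kcal/mol too low. The blind forecast that the transition state would be late does not hold: judged by how far the bond changes have come, the transition state is central.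

B: Do the two bonds on C9 move one after the other, or in step?

A: C7-C9 reaches half of its change at 50% of the stretch of the path in which the bonds change. For the new bond, C5-C9 reaches half of its change at 60% of that stretch. Regarding the sequence, the blind forecast that C7-C9 would change before C5-C9 along the path has the numbers leaning its way: they put C7-C9 ahead, though not by enough on every measure for a firm call.

B: And the profile as a whole?

A: The forecast that the path would run in two stages does not hold: the path has a single stage.

B: What is left to look at on the other side of the saddle point?

A: The bonds on C9 once more: at 100% of the stretch of the path in which the bonds change the electronic energy at B3LYP-D3(BJ)/def2-SVP in the gas phase is 43.0 kcal/mol above the minimum at the reactant end of the path, with C5-C9 at 1.62 Å (bond order 0.88), C7-C9 at 2.35 Å (0.04). The point at 100% of that stretch is not the path's end: its energy stands 11.9 kcal/mol above the minimum at the product end of the path. The step carries a 31.1 kcal/mol reaction energy in electronic energy between the minima at the two ends of the path at B3LYP-D3(BJ)/def2-SVP in the gas phase.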